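The question is what "the barrier" of the step `O=c1c(cc2ccccc2[nH]1)-c1[nH]c2c(n1)CC[N:2](C2)C.C=C[CH2:7][Br:5]>>C=C[CH2:7][N@+:2]1(C)CCc2nc(-c3cc4ccccc4[nH]c3=O)[nH]c2C1.[Br-:5]` means, given that one saddle point can be quoted as several numbers.

N2-C7 forms and C7-Br5 breaks. In the substrate, N2 is a ring nitrogen of a six-membered ring and carries a methyl group. C7 is the methylene carbon of the allyl bromide, bonded to Br5 and to the vinyl group. In the product, N2 bears four carbon substituents and a formal positive charge, and Br5 stands apart as bromide. The drawing shows an SN2 attack on an alkyl halide by a tertiary amine.

How high does the saddle point lie? How far does that number move with the kind of energy? And how far does it move with the zero of the count?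

One convention comes in here: the scale is gas-phase electronic energy, from the isolated molecules, where nothing else is named. The neural network potential OrbMol v2 supplied both geometries and energies. For the step as drawn, the saddle point carries a barrier of 20.2 kcal/mol above the separated molecules, in electronic energy. A single starting conformer underlies the barrier.

The kind of energy comes next: bare electronic energy gives way to free energy. In the treatment of low modes after Grimme, each vibration's entropy lies between that of a harmonic oscillator and that of a free rotor, the softer vibrations lying closer to the rotor, while zero-point energy and enthalpy stay harmonic. The same saddle point now carries a barrier of 35.1 kcal/mol above the separated molecules, in free energy (1 atm, 298 K, Grimme's treatment of low modes). The barrier measured from the separate molecules grows by 14.9 kcal/mol once free energy is used instead of electronic energy.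

The zero of the count is the other choice. Two partners offer two zeros: the isolated molecules, and the two molecules held together as one minimum on the reactant side. The saddle point then has a barrier of 27.6 kcal/mol above the complex of the two partners, in electronic energy. The electronic barrier is 7.4 kcal/mol higher from the complex of the two partners than from the isolated molecules. The saddle point likewise has a barrier of 29.8 kcal/mol above the two partners' complex, in free energy. The potential approximates ωB97M-V with def2-TZVPD.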